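Read the drawing: `N(Cc1cccc(Cl)c1)c1cnc(cc1)/[CH:6]=[N:1]/c1ccc(cc1)F.[OH:10][C:7]([C@@H]1CCC[N:3]1/[CH:9]=[CH:8]\C)=O>>Fc1ccc([NH:1][C@H:6]([C@@H:8](C)/[CH:9]=[N+:3]2/[C@H]([C:7](=O)[O-:10])CCC2)c2ccc(cn2)NCc2cc(Cl)ccc2)cc1`. In the substrate, C6 of the imine carries a pyridine ring, joined through the ring carbon next to the ring nitrogen, and a hydrogen, while N1 carries a fluorophenyl ring. In the propanal proline enamine, C8 carries a methyl group, C9 sits on the proline nitrogen N3, and the acid group on the proline ring holds H10 on O10. Between the two sides of the drawing, C6-C8 forms, N1-H10 forms and H10-O10 breaks. N1-C6 and C9-C8 each drop to a single bond, and N3-C9 becomes a double bond. The product carries a positive charge on N3 and a negative charge on O10.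

In kind, the step is an addition of a proline enamine to an imine.

How high is the barrier of this step? Does the height depend on the kind of energy, and on where the count begins?

Numbers mean gas-phase electronic energy, counted from the separated molecules, unless noted. The source of geometries and energies is OrbMol v2, which is a neural network potential. The step shows a barrier of 2.2 kcal/mol in electronic energy above the isolated molecules. One starting conformer underlies the barrier.

The next kind of energy to ask about is free energy. The treatment of low modes after Grimme gives each vibration an entropy between that of a harmonic oscillator and that of a free rotor, closer to the rotor the softer the vibration, while zero-point energy and enthalpy stay harmonic. The same saddle point then has a barrier of 19.7 kcal/mol in free energy (low modes after Grimme, 1 atm and 298 K) above the isolated molecules. Set beside the first number, free energy instead of electronic energy lifts the barrier measured from the isolated molecules by 17.5 kcal/mol.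

Does the number change with the zero? The two partners offer a second one, once they lie in contact. The step then shows a barrier of 13.7 kcal/mol in electronic energy above the partners' complex. Put as a gap, the electronic barrier is 11.5 kcal/mol higher from the complex of the two partners than from the separated molecules. In free energy, the same saddle point has a barrier of 15.9 kcal/mol in free energy above the complex of the two partners.

And the product side? This step has a reaction energy of -2.6 kcal/mol in electronic energy between the path's two minima (counted from the reactants' complex, not from the separated molecules). The potential stands in for ωB97M-V/def2-TZVPD. To agree with DFT on similar steps, the energy of the saddle point was lowered by three tenths of a kcal/mol. The electronic energies contain no zero-point energy, while a hydrogen moves in this step.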